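`Brc1ccc(-c2ccc([C:4]3=[CH:1][C:9](=[O:8])[C:3](=[O:6])[O:7]3)cc2)cc1`

Notes to self on this step, structures first. The reactant is a five-membered ring holding one oxygen and four carbons. C4 carries the bromobiphenyl group and is double-bonded to C1, which carries the single ring hydrogen. C9 carries the carbonyl oxygen O8, and its neighbour C3 carries the carbonyl oxygen O6. So two carbonyl groups sit side by side in the ring. O7 is the ring oxygen, and it links C3 to C4. The reaction as drawn:

`Brc1ccc(-c2ccc([C:4]3=[CH:1][C:9](=[O:8])[C:3](=[O:6])[O:7]3)cc2)cc1>>Brc1ccc(-c2ccc([C:4]([CH:1]=[C:9]=[O:8])=[O:7])cc2)cc1.[C-:3]#[O+:6]`

The step drawn here, read from left to right, is a loss of carbon monoxide from a furan-2,3-dione to an alpha-oxoketene.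

Which bonds change? O7-C3 breaks and C3-C9 breaks, so C3 leaves with O6 as carbon monoxide. Two bonds break and none forms. O7-C4 rises to a double bond, which makes O7 a ketone oxygen on C4. C1-C4 drops to a single bond. C9-C1 rises to a double bond, and that gives the ketene end of the open chain, with C9 still attached to O8. C3-O6 rises to a triple bond in the departing carbon monoxide.

From the structures alone one would expect the two bonds to C3 to behave unlike each other. The forecaster reasoned that C3-C9 would be the weaker bond since it joins two carbonyl carbons. The forecaster argued, mistakenly, that stretching C3-C9 would let the neighbouring carbonyl relieve carbanion-like character at C9; C9 is itself a carbonyl carbon, so this would be an acyl anion, with no enolate-like stabilisation. The forecaster expected C3 to keep O7 and O6 as an alkoxy-stabilised acylium fragment. Breaking O7-C3 first was thought to put negative charge on O7 and a bare acylium on C3. The forecaster judged that less comfortable. So C3-C9 should lengthen well ahead of O7-C3, and O7 should swing into conjugation with C4 only afterward. That sequence should leave a distinct late phase behind the saddle point. The forecaster concluded that the path would run in two stages. The forecaster assumed that loss of carbon monoxide would cost electronic energy and would place the saddle past the midpoint but short of product-like. The forecaster concluded that the transition state would be central. Finally the forecaster guessed a height for the barrier.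

Now walk the path from the reactant end, watching the two bonds at C3. Two conventions to keep in mind for everything below. Energies: barriers are counted from the minimum at the reactant end of the path; unless something else is named they are given in electronic energy, in the gas phase, at B3LYP-D3(BJ)/def2-SVP. Bonds: bond orders are Wiberg bond orders in the IAO basis.

For the ring bonds of C3, 2% into the stretch of the path in which the bonds change, the electronic energy at B3LYP-D3(BJ)/def2-SVP in the gas phase stands at 5.9 kcal/mol above the minimum at the reactant end of the path; O7-C3 is 1.48 Å long (bond order 0.87), C3-C9 is 1.62 Å long (0.83).

Where on the path does the transition state lie? The transition state comes at 49% of the stretch of the path in which the bonds change.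

For those same ring bonds at the next stop, 50% into the stretch of the path in which the bonds change, the electronic energy at B3LYP-D3(BJ)/def2-SVP in the gas phase stands at 28.6 kcal/mol above the minimum at the reactant end of the path; O7-C3 is 2.08 Å long (bond order 0.24), C3-C9 is 2.10 Å long (0.34).

The point at 50% of that stretch is not the path's end: its energy stands 9.1 kcal/mol above the minimum at the product end of the path. The calculation puts the whole step at a 19.5 kcal/mol reaction energy in electronic energy between the minima at the two ends of the path at B3LYP-D3(BJ)/def2-SVP in the gas phase.

How high is the climb, then? The climb comes out as a 28.6 kcal/mol barrier in electronic energy above the minimum at the reactant end of the path at B3LYP-D3(BJ)/def2-SVP in the gas phase. Alongside it the calculation has a 28.1 kcal/mol barrier in electronic energy above the minimum at the reactant end of the path at ωB97M-V/def2-TZVP//B3LYP-D3(BJ)/def2-SVP in the gas phase. The blind forecast of 33.0 kcal/mol for the barrier in electronic energy above the minimum at the reactant end of the path at B3LYP-D3(BJ)/def2-SVP in the gas phase came out 4.4 kcal/mol too high.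

Where does the saddle sit once the bond changes are counted? The blind forecast that the transition state would be central does not hold: judged by how far the bond changes have come, the transition state is late.

Next question for these notes: do the two bonds at C3 go together or one after the other? O7-C3 is half changed at 27% of the stretch of the path in which the bonds change, and C3-C9 is half changed at 43% of that stretch. At the transition state, O7-C3 is further along than C3-C9. As to the sequence, the blind forecast that C3-C9 would change before O7-C3 along the path does not hold: along the path C3-C9 lags behind O7-C3.

And the shape of the path as a whole? The forecast that the path would run in two stages does not hold: the path has a single stage. This step's reaction energy is better taken from ωB97M-V/def2-TZVP, which on the same geometries gives +12.5 kcal/mol.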